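The reaction as drawn, `C/[N+:8]([CH2-:3])=[CH:9]\[C:7](C)=O.C/[CH:5]=[CH:6]\CC#N>>C[N:8]1[CH2:3][C@@H:5](C)[C@@H:6](CC#N)[C@@H:9]1[C:7](C)=O`, puts a methyl group on N8, a formal positive charge on that same nitrogen and a formal negative charge on its methylene end, C3. The other neighbour of N8 is C9, which carries one hydrogen and an acetyl group joined through C7. In the alkene, C5 bears a methyl group and C6 a cyanomethyl group, and each of these two carbons keeps one hydrogen. C9-C6 and C3-C5 are the two bonds that form, and C6-C5 and N8-C9 each drop to a single bond. A five-membered ring closes, with N8 as its one nitrogen, the acetyl group on the ring carbon C9, and the methyl and cyanomethyl groups on neighbouring ring carbons.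

The step drawn here, read from left to right, is a 1,3-dipolar cycloaddition of an azomethine ylide to an alkene.

The transition state is exo, with the acetyl carbonyl group s-cis to the reacting N8-C9 double bond. How high is the barrier at this saddle point? Which kind of energy stands behind the figure, and from which zero is it counted? Does the figure stay where it is once other kinds of energy take the place of the electronic one?

Here the level is ωB97M-V/def2-TZVP//B3LYP-D3(BJ)/def2-SVP in the gas phase, energies are told in electronic energy and a barrier is measured from the separated molecules, save where something else is named. In the calculation the saddle point carries a 2.3 kcal/mol barrier in electronic energy above the separated molecules at ωB97M-V/def2-TZVP//B3LYP-D3(BJ)/def2-SVP in the gas phase.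

Zero-point energy is the vibrational energy that a molecule retains even in its lowest vibrational state. That term brings a 4.0 kcal/mol barrier in electronic energy with zero-point energy above the separated molecules at ωB97M-V/def2-TZVP//B3LYP-D3(BJ)/def2-SVP in the gas phase. Next comes a 3.4 kcal/mol barrier in enthalpy above the separated molecules at ωB97M-V/def2-TZVP//B3LYP-D3(BJ)/def2-SVP in the gas phase. The step to free energy gives a 17.8 kcal/mol barrier in free energy (harmonic, 1 atm) above the separated molecules at ωB97M-V/def2-TZVP//B3LYP-D3(BJ)/def2-SVP in the gas phase. The treatment of the low modes gives an 18.0 kcal/mol barrier in free energy (low modes after Grimme, 1 atm) above the separated molecules at ωB97M-V/def2-TZVP//B3LYP-D3(BJ)/def2-SVP in the gas phase. A change of standard state gives a 16.0 kcal/mol barrier in free energy (harmonic, 1 M) above the separated molecules at ωB97M-V/def2-TZVP//B3LYP-D3(BJ)/def2-SVP in the gas phase. With both choices in place, the saddle point carries a 16.1 kcal/mol barrier in free energy (low modes after Grimme, 1 M) above the separated molecules at ωB97M-V/def2-TZVP//B3LYP-D3(BJ)/def2-SVP in the gas phase.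

Up to this point the zero has been the pair of separated molecules. The minimum at the reactant end of the path is the complex of the two partners, a starting point of its own. Counted from there, the computed climb is a 10.9 kcal/mol barrier in electronic energy above the complex of the two partners at ωB97M-V/def2-TZVP//B3LYP-D3(BJ)/def2-SVP in the gas phase. The free-energy counterpart is a 14.7 kcal/mol barrier in free energy (harmonic, 1 M) above the complex of the two partners at ωB97M-V/def2-TZVP//B3LYP-D3(BJ)/def2-SVP in the gas phase.

How far apart do the two zeros lie? Counted from the complex of the two partners the barrier in electronic energy at B3LYP-D3(BJ)/def2-SVP in the gas phase is 9.8 kcal/mol higher than counted from the separated molecules. Keep basis-set superposition in mind: with a double-zeta basis, partners that sit close use each other's basis functions, so the complex and the saddle point both come out a few kcal/mol too low relative to the separated molecules.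

The step has a reaction energy that comes to -41.0 kcal/mol in electronic energy between the minima at the two ends of the path at B3LYP-D3(BJ)/def2-SVP in the gas phase. It also has a reaction energy that comes to -50.1 kcal/mol in electronic energy between the minima at the two ends of the path at ωB97M-V/def2-TZVP//B3LYP-D3(BJ)/def2-SVP in the gas phase.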